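The question: how high is the barrier for the loss of dinitrogen in the step below, and how does the quoted number depend on the starting point of the count and on the level?

The step as drawn is `C1CC([C@@H]2C[C@@H:7]3[CH:2]=[N:4][C@H:6]2[N:5]=[N:3]3)C1>>C1CC([C@@H]2C[CH:7]=[CH:2][N:4]=[CH:6]2)C1.[N:3]#[N:5]`. C7 and C6 are the two bridgeheads of the bicycle. C7 carries N3, the carbon C2 and a methylene group. C6 carries N5, the ring nitrogen N4 and the carbon that bears the cyclobutyl group. Three bridges therefore join C7 to C6: the double bond between N3 and N5, the double bond between C2 and N4, and the saturated pair of carbons.

As drawn, from left to right, this step is a retro-Diels-Alder loss of dinitrogen from the bicyclic adduct of an azine and an alkene.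

In the drawn product, C7-N3 and N5-C6 break, and N3-N5 rises to a triple bond. C7-C2 and C6-N4 each rise to a double bond, and N4-C2 drops to a single bond.

The forecaster reasoned that C7-N3 would stretch readily because conjugation with the imine would develop at C7. The lone pair on N4 should weaken N5-C6 along the way. Opening the bicyclic framework should ease the barrier, and the conjugation gained in the unit left behind should ease it too. Breaking two carbon-nitrogen bonds would still cost something, in the forecaster's view. On the energy of the whole step, the forecaster reasoned that the new triple bond would outweigh the two lost carbon-nitrogen single bonds. A new carbon-carbon pi bond and the release of the bridged bicycle should add to that reward.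

Now the energies. What follows is electronic energy at ωB97M-V/def2-TZVP on geometries from B3LYP-D3(BJ)/def2-SVP in the gas phase, with each barrier counted from the reactant at its lowest located minimum, wherever nothing else is named. The calculation finds a barrier that comes to 11.3 kcal/mol above the reactant at its lowest located minimum, in electronic energy at ωB97M-V/def2-TZVP//B3LYP-D3(BJ)/def2-SVP in the gas phase. The blind forecast of 28.0 kcal/mol for the barrier in electronic energy above the reactant at its lowest located minimum at ωB97M-V/def2-TZVP//B3LYP-D3(BJ)/def2-SVP in the gas phase came out 16.7 kcal/mol too high.

The count can also start at the path's own end, which yields a barrier that comes to 11.3 kcal/mol above the minimum at the reactant end of the path, in electronic energy at ωB97M-V/def2-TZVP//B3LYP-D3(BJ)/def2-SVP in the gas phase.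

Next comes the level of theory. One set of structures, the saddle point and the minima on both sides as optimised at B3LYP-D3(BJ)/def2-SVP, gives a barrier in electronic energy above the reactant at its lowest located minimum in the gas phase of 7.8 kcal/mol at B3LYP-D3(BJ)/def2-SVP, 10.7 kcal/mol at M06-2X/6-31G(d), 12.8 kcal/mol at ωB97X-D/def2-SVP and 11.3 kcal/mol at ωB97M-V/def2-TZVP. Two of these values can also be read as shifts. In electronic energy in the gas phase, the change from B3LYP-D3(BJ)/def2-SVP to M06-2X/6-31G(d)//B3LYP-D3(BJ)/def2-SVP raises the barrier, counted from the reactant at its lowest located minimum, by 2.9 kcal/mol. Likewise, in electronic energy in the gas phase, the change from B3LYP-D3(BJ)/def2-SVP to ωB97X-D/def2-SVP//B3LYP-D3(BJ)/def2-SVP raises the barrier, counted from the reactant at its lowest located minimum, by 5.0 kcal/mol.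

Last comes where the step leads. The path ends with a -34.1 kcal/mol reaction energy between the minima at the two ends of the path, in electronic energy at ωB97M-V/def2-TZVP//B3LYP-D3(BJ)/def2-SVP in the gas phase. The geometry's own level yields a -32.1 kcal/mol reaction energy between the minima at the two ends of the path, in electronic energy at B3LYP-D3(BJ)/def2-SVP in the gas phase. The separated products show a -32.8 kcal/mol reaction energy between the separate, relaxed molecules of the two sides, in electronic energy at ωB97M-V/def2-TZVP//B3LYP-D3(BJ)/def2-SVP in the gas phase. The blind forecast of -45.0 kcal/mol for the reaction energy in electronic energy between the separate, relaxed molecules of the two sides at ωB97M-V/def2-TZVP//B3LYP-D3(BJ)/def2-SVP in the gas phase came out 12.2 kcal/mol too low.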